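`C[C:3]#[CH:1].CC[S:4][OH:2]>>CC[S@@:4](/[CH:1]=[CH:3]/C)=[O:2]`

`C[C:3]#[CH:1].C1CCC([S:4][OH:2])C1>>C/[CH:3]=[CH:1]/[S@:4](C1CCCC1)=[O:2]`

One class holds both reactions shown: taken from left to right as drawn, either one is a syn addition of a sulfenic acid to an alkyne over five centres, giving the vinyl sulfoxide.

The single change between the two structures is the group on S4: an ethyl group in the ethyl member, a cyclopentyl group in the cyclopentyl member. On the left-hand side of each reaction stand two separate molecules. One, in both members, is an alkyne whose terminal carbon C1 is triple-bonded to C3, and C3 bears a methyl group. The other is a sulfenic acid, in which S4 carries the varied group and a single bond to O2, and O2 carries H2. On the right-hand side stands one molecule, the vinyl sulfoxide. It has two bonds that the left-hand side lacks, C3-H2 and C1-S4, and O2-H2 is gone. C3-C1, triple on the left-hand side, is drawn double on the right-hand side; the sulfur-oxygen bond, single on the left-hand side, is also drawn double on the right-hand side. On both sides the varied group is bonded directly to S4, an atom whose bonds change: through a methylene carbon in the ethyl member, through a carbon of the five-membered ring in the cyclopentyl member.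

Two reaction energies within 1.0 kcal/mol of each other are too close to call; otherwise the more negative one is named as the lower; one definition serves both members: right-hand side less left-hand side, taken between the separate, relaxed molecules of the two sides; structures are not part of the comparison: reactants and products are those of B3LYP-D3(BJ)/def2-SVP, and so are the harmonic frequencies; the reaction energies compared come from the single level B3LYP-D3(BJ)/def2-SVP, for the gas phase; in the zero-point-corrected energy each molecule's electronic energy is raised by the zero-point energy of its harmonic vibrations.

In electronic energy the ethyl member shows a reaction energy of -25.8 kcal/mol, the cyclopentyl member one of -27.7 kcal/mol, so that the cyclopentyl member lies 1.9 kcal/mol lower.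

In the zero-point-corrected energy, -22.8 kcal/mol is computed as the reaction energy of the ethyl member, -24.7 kcal/mol as that of the cyclopentyl member; the two differ by 1.9 kcal/mol, with the cyclopentyl member the lower.

On paper, the cyclopentyl member's reaction forwards and the ethyl member's backwards add up to an exchange, whose energy is the cyclopentyl member's reaction energy less the ethyl member's.

The ethyl member's reaction energy shifts by +3.0 kcal/mol between electronic energy and the zero-point-corrected energy; the cyclopentyl member's shifts by +3.0 kcal/mol; the difference is -1.9 kcal/mol both times: unchanged to the tenth.

Within the class (279 counted pairs from 200 reactions), the median shift of a reaction energy is 2.9 kcal/mol in size, the median change of a difference 0.1 kcal/mol; eight in ten differences change by 0.2 kcal/mol or less; a lower member is named in electronic energy in 191 pairs; in the zero-point-corrected energy that member stays lower in 188, gives way in none, and the call is too close in 3; this pair is one of the pairs counted for the class.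

If a pair is a new one of this class, estimate the difference in the zero-point-corrected energy by the one in electronic energy; eight times out of ten the two lie within 0.2 kcal/mol; of the 191 ranked pairs the ranking survives in 188; a difference changes by 0.1 kcal/mol in the median, a reaction energy on its own shifts by 2.9 kcal/mol: at least twice as much; the counts compare one setting with the other and give no verdict on the harmonic treatment.

In this pair the difference is the same to the tenth at both settings, within the rule's 0.2 kcal/mol; the ranking is the same both times: the cyclopentyl member lies lower in electronic energy and in the zero-point-corrected energy.

How often such an estimate holds was counted on some computed cases of the class; for further cases it may hold less often.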